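`FC(F)(F)[C:8]#[N+:1][O-:5].O=C1CCC[CH:6]=[C:4]1F`

One position varies in this series: the group on C4, and the groups tried there are fluoro, methoxy, methyl and chloro. The fluoro member is drawn as `FC(F)(F)[C:8]#[N+:1][O-:5].O=C1CCC[CH:6]=[C:4]1F>>O=C1CCC[C@H:6]2[O:5][N:1]=[C:8](C(F)(F)F)[C@@:4]12F`. For the methoxy, methyl and chloro members, `[O-][N+]#CC(F)(F)F` meets `COC1=CCCCC1=O`, `CC1=CCCCC1=O` and `O=C1CCCC=C1Cl` in turn.

What do all four share? Each six-membered ring holds a ketone carbonyl with C4 beside it, and C4 is double-bonded to C6. The other molecule offers the chain C8, N1, O5, with a trifluoromethyl group on C8. Two bonds form in the same step, C8-C4 and O5-C6, while C4-C6 drops to a single bond and C8-N1 drops from a triple to a double bond. In every member the reacting atoms form a ring of five atoms at the transition state.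

Where does the varied group stand? It sits on C4 itself, one of the atoms that takes a new bond. Ring size gives no grouping here, and the atom bound to C4 does: fluoro and chloro place a halogen there, methoxy an oxygen, methyl a carbon.

How high is the climb to the transition state? What follows is electronic energy at ωB97M-V/def2-TZVP on geometries from B3LYP-D3(BJ)/def2-SVP in the gas phase, with each barrier counted from the separated molecules, wherever nothing else is named. In the calculation, the barrier in electronic energy above the separated molecules at ωB97M-V/def2-TZVP//B3LYP-D3(BJ)/def2-SVP in the gas phase for the methoxy member, 13.9 kcal/mol, is higher than that for the methyl member, 11.3 kcal/mol. The fluoro member enters with a barrier of 12.7 kcal/mol in electronic energy above the separated molecules at ωB97M-V/def2-TZVP//B3LYP-D3(BJ)/def2-SVP in the gas phase for the fluoro member. Beside it stands a barrier of 12.3 kcal/mol in electronic energy above the separated molecules at ωB97M-V/def2-TZVP//B3LYP-D3(BJ)/def2-SVP in the gas phase for the chloro member. The computed series covers a range of 2.6 kcal/mol between the lowest and the highest value of the barrier in electronic energy above the separated molecules at ωB97M-V/def2-TZVP//B3LYP-D3(BJ)/def2-SVP in the gas phase in the series.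

Does the reaction energy change from member to member along with the barrier? The members line up in rising order of the reaction energy in electronic energy between the separate, relaxed molecules of the two sides at ωB97M-V/def2-TZVP//B3LYP-D3(BJ)/def2-SVP in the gas phase: the methyl member, -51.2 kcal/mol, and the fluoro member, -50.3 kcal/mol, about the same; the chloro member, -48.8 kcal/mol, and the methoxy member, -47.9 kcal/mol, about the same.

How far have the new bonds come at the saddle point? The charges are IAO charges and the bond orders are of Wiberg's kind, in the IAO basis, at B3LYP-D3(BJ)/def2-SVP. With these measures, the transition state is early in all four members. Take the methoxy member: how do its two new bonds compare? At the transition state of the methoxy member, O5-C6 and C8-C4 are about equally far along.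

C8 and C4 are the two ends of one new bond. What charge does each carry at the transition state? For C8, the members stand in rising order of the charge on C8 at the transition state: the methoxy member, -0.10 e; the fluoro member, -0.05 e, and the methyl member, -0.05 e, and the chloro member, -0.03 e, about the same. For C4, the computed structures stand in rising order of the charge on C4 at the transition state: the chloro member, -0.08 e; the methyl member, -0.05 e; the methoxy member, 0.14 e; the fluoro member, 0.21 e.

Does the charge on C4 at the transition state go with the barrier?

Among the four members, in three of the four pairs that differ in both, the lower barrier in electronic energy above the separated molecules at ωB97M-V/def2-TZVP//B3LYP-D3(BJ)/def2-SVP in the gas phase goes with the more negative charge on C4 at the transition state, in the other one with the more positive.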